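The step `Clc1ccccc1[C:9]#[N+:8][O-:6].CS[CH:1]=[CH2:3]>>CS[C@@H:1]1[C:9](c2ccccc2Cl)=[N:8][O:6][CH2:3]1` has to make two new bonds, C9-C1 and O6-C3, and as drawn it breaks none. What it gives up is bond order: C9-N8 drops from a triple to a double bond, and C1-C3 drops to a single bond. One partner is a nitrile oxide. Its three-atom chain runs from C9 through N8 to O6, with a formal plus charge on N8 and a formal minus charge on O6, and C9 carries a phenyl ring with a chlorine on the carbon next to the point of attachment. The other partner is methyl vinyl sulfide, whose double bond joins C1, which bears the methylthio group and one hydrogen, to the terminal methylene carbon C3. The two ends of the chain, C9 and O6, meet the two ends of the double bond, C1 and C3. The product as drawn settles which end meets which: the carbon end C9 bonds to the sulfur-bearing C1, and the oxygen end O6 bonds to the methylene carbon C3. At the transition state the reacting atoms form a ring of five atoms. The drawn product is a neutral isoxazoline, a five-membered ring of one oxygen, one nitrogen and three carbons, counted around as O6, N8, C9, C1 and C3. The formal charges on N8 and O6 are gone. C9 now carries the aryl ring and a double bond to N8, C3 is a ring methylene bound to O6, and C1 is a ring carbon with four different groups, a stereocentre drawn with one configuration. How high is the saddle point on the way to this product?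

Energies are electronic, at B3LYP-D3(BJ)/def2-SVP; the barrier is counted from the complex of the two partners; each number in a solvent rests on single points at the gas-phase geometries and is set against the gas phase; 0.5 kcal/mol or less counts as about the same. For this step the calculation gives a barrier of 20.7 kcal/mol in the gas phase. Acetonitrile raises the barrier by 0.2 kcal/mol in the conductor-like model and leaves it unchanged to the tenth of a kcal/mol in SMD: both count as about the same as in the gas phase. Toluene raises the barrier by 0.1 kcal/mol in the conductor-like model and raises it by 0.2 kcal/mol in SMD: both count as about the same as in the gas phase. In the conductor-like model the barrier comes out about the same in acetonitrile and in toluene: 0.1 kcal/mol apart. By charge is meant the IAO charge. The labelled atoms are C9, N8 and O6 of the nitrile oxide and C1 and C3 of the sulfide; at them C9-C1 and O6-C3 form, C9-N8 drops to a double bond and C1-C3 drops to a single bond. Signs aside, the labelled atoms bear 0.25 e less charge at the transition state than at the reactant end of the path. Of every 100 steps computed alike whose labelled atoms bear over 0.10 e less charge, signs aside, at the transition state, acetonitrile in the conductor-like model lowers the barrier in 31, leaves it about the same in 36 and raises it in 33: this step is one of the 36 with about the same barrier; in SMD acetonitrile leaves this step's barrier about the same.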